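The question is what the step `c1coc([C:4](=[O:2])[SiH3:6])n1>>c1coc([C:4][O:2][SiH3:6])n1` does at its reacting atoms, and how it stands within its class.

In the reactant `[O:2]=[C:4]([SiH3:6])c1ncco1`, the carbonyl carbon C4 has three partners: O2 through a double bond, the silyl group through Si6, and an oxazole ring through the ring carbon that lies between the ring oxygen and the ring nitrogen. Si6 carries three hydrogens, with C4 as its fourth neighbour, and O2 has C4 as its one neighbour. The step drawn here, read from left to right, is a 1,2-shift of silicon from carbon to oxygen in an acylsilane.

The product `[SiH3:6][O:2][C:4]c1ncco1` is a siloxycarbene: as drawn, C4 has two neighbours, O2 and the ring carbon, and bears no hydrogen. On the product side, Si6-O2 is the new bond, and O2 links C4 to silicon. Si6-C4 is lost, and C4-O2 drops to a single bond.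

The comparison is of electronic energies in the gas phase; by reaction energy is meant the difference between the reactant and the product, each at its lowest located minimum; the geometries come from B3LYP-D3(BJ)/def2-SVP and stay the same at both levels. From B3LYP-D3(BJ)/def2-SVP to ωB97M-V/def2-TZVP this step's reaction energy goes from 34.6 kcal/mol to 28.7 kcal/mol: the reaction energy shifts by -5.9 kcal/mol. Within the class, over 105 counted steps, the shift has a median of -6.6 kcal/mol, eight of ten from -6.9 kcal/mol to -6.3 kcal/mol; among those counted, this step lies over that span. On a further step of the class, take 6.6 kcal/mol off its reaction energy at B3LYP-D3(BJ)/def2-SVP to estimate the one at ωB97M-V/def2-TZVP, give or take 0.3 kcal/mol, that span's farthest reach from its median; it is the shift's spread that the margin measures: how near either level comes to the true value is another matter. For this step the rule yields 34.6 kcal/mol less 6.6 kcal/mol, that is 28.0 kcal/mol, where ωB97M-V/def2-TZVP gives 28.7 kcal/mol; the two values lie 0.7 kcal/mol apart, outside the margin.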